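I start from the step as drawn: `O=C(C(F)(F)F)[C@@H:7]1[N:8]([N:5]=O)[CH2:4]1>>O=[N+:5]=[N-:8].O=C(C(F)(F)F)[CH:7]=[CH2:4]`. Two bonds have to break, C4-N8 and C7-N8. C4-C7 rises to a double bond. N8-N5 rises to a double bond too.

Now I read the reactant. C4, C7 and N8 make a three-membered ring. N8 carries the nitroso group, and N5 is the nitrogen of that group. C4 is a methylene end. C7 carries a carbonyl group, and the carbonyl carbon bears the trifluoromethyl group. On the product side, N8 leaves with N5 and its oxygen as one small molecule, `[N-]=[N+]=O`. C4 and C7 stay behind in `C=CC(=O)C(F)(F)F`.

As drawn, from left to right, this step is a cheletropic loss of nitrous oxide from an N-nitrosoaziridine.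

The saddle point and the minima on both sides were optimised at B3LYP-D3(BJ)/def2-SVP in gas phase. Every other level here is a single point on those geometries. The transition state is s-cis: the carbonyl group on C7 has its oxygen on the same side of its bond to C7 as the forming double bond C4-C7.

I have two questions. How high is the barrier at the level of the geometry? How far does the number differ at each other level?

Energies are given in electronic energy at B3LYP-D3(BJ)/def2-SVP in the gas phase, unless something else is named, and a barrier is counted from the reactant at its lowest located minimum.

I begin at the level of the geometry, where the calculation gives a barrier in electronic energy above the reactant at its lowest located minimum at B3LYP-D3(BJ)/def2-SVP in the gas phase that comes to 23.1 kcal/mol. For the step as a whole, I note a reaction energy in electronic energy between the separate, relaxed molecules of the two sides at B3LYP-D3(BJ)/def2-SVP in the gas phase that comes to -27.3 kcal/mol.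

I turn to B3LYP/def2-SVP. The single point there yields a barrier in electronic energy above the reactant at its lowest located minimum at B3LYP/def2-SVP//B3LYP-D3(BJ)/def2-SVP in the gas phase that comes to 23.5 kcal/mol. The two sides of the step are separated by a reaction energy in electronic energy between the separate, relaxed molecules of the two sides at B3LYP/def2-SVP//B3LYP-D3(BJ)/def2-SVP in the gas phase that comes to -31.3 kcal/mol. In electronic energy in the gas phase, the change from B3LYP-D3(BJ)/def2-SVP to B3LYP/def2-SVP//B3LYP-D3(BJ)/def2-SVP moves the barrier, counted from the reactant at its lowest located minimum, by 0.4 kcal/mol, which counts as about the same.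

Next I take M06-2X/6-311+G(d,p). This single point returns a barrier in electronic energy above the reactant at its lowest located minimum at M06-2X/6-311+G(d,p)//B3LYP-D3(BJ)/def2-SVP in the gas phase that comes to 33.1 kcal/mol. For the step as a whole, I write down a reaction energy in electronic energy between the separate, relaxed molecules of the two sides at M06-2X/6-311+G(d,p)//B3LYP-D3(BJ)/def2-SVP in the gas phase that comes to -22.1 kcal/mol. In electronic energy in the gas phase, the change from B3LYP-D3(BJ)/def2-SVP to M06-2X/6-311+G(d,p)//B3LYP-D3(BJ)/def2-SVP raises the barrier, counted from the reactant at its lowest located minimum, by 10.0 kcal/mol.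

That leaves ωB97X-D/6-311+G(d,p). Here I get a barrier in electronic energy above the reactant at its lowest located minimum at ωB97X-D/6-311+G(d,p)//B3LYP-D3(BJ)/def2-SVP in the gas phase that comes to 29.3 kcal/mol. The step as a whole comes with a reaction energy in electronic energy between the separate, relaxed molecules of the two sides at ωB97X-D/6-311+G(d,p)//B3LYP-D3(BJ)/def2-SVP in the gas phase that comes to -25.8 kcal/mol. In electronic energy in the gas phase, the change from B3LYP-D3(BJ)/def2-SVP to ωB97X-D/6-311+G(d,p)//B3LYP-D3(BJ)/def2-SVP raises the barrier, counted from the reactant at its lowest located minimum, by 6.2 kcal/mol.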